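What could the forecaster see, and what was hidden? It saw the reactant `C=[N:7][N@@H+:1]([O-:6])[CH:5]=C`, the product `C=[N:7][NH:1][O:6][CH:5]=C`, the list of bonds that change, and the setting of the calculation. It saw no number at all.

The drawn structures give this. In the reactant N1 carries a hydrogen and a formal positive charge and is bonded to O6, to N7 and to the vinyl carbon C5, while O6 carries the formal negative charge. In the product both formal charges are gone and C5 sits on O6. Between the two pictures C5-O6 forms and N1-C5 breaks, and the reacting atoms N1, C5 and O6 make a ring of three atoms at the transition state.

How did the forecaster get from there to a barrier? The forecaster pictured the vinyl carbon bridging nitrogen and oxygen. It reasoned that the vinyl pi system could take up some electron density from the oxide oxygen while the bond to nitrogen lengthens. A vinyl group was expected to migrate with greater ease than a saturated carbon would. The forecaster thought that spanning the nitrogen-oxygen bond with a single carbon would still be costly, and it thought the oxide lone pair a poor nucleophile toward a vinyl carbon. The methyleneamino group on N1 was expected to stabilise the electron density building on nitrogen, which should bring the barrier down somewhat.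

And the geometry? The forecaster reasoned that making and breaking at the same carbon should leave two stretched partial bonds of similar length. It expected the breaking bond to be the slightly shorter of the two, since it judged the reaction to release energy. On position, the forecaster guessed a central transition state.

What has to be known next is the geometry of the saddle point. The calculation gives 1.71 Å for C5-O6 and 1.60 Å for N1-C5 at the transition state. Distances alone do not say how strong these contacts are, and a definition is needed: by bond order is meant the Wiberg bond order in the IAO basis, by charge the IAO charge, at B3LYP-D3(BJ)/def2-SVP on the data set's geometries. The calculation then gives a C5-O6 bond order of 0.49 at the transition state and an N1-C5 bond order of 0.64. On how far each has come: C5-O6 has made 43% of its change in bond order, and N1-C5 has made 31% of its change in bond order. As an average, the two forming and breaking bonds have made 37% of their change in bond order on average.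

Now the heights, and the convention for them: barriers are counted from the reactant as the data set optimised it on its own; unless something else is named they are given in electronic energy, in the gas phase, at B3LYP-D3/TZVP. The energies are the RGD1 data set's own, at B3LYP-D3/TZVP; the set assigned the saddle point to this reaction with a trained classifier and reports no path followed from it at a DFT level; bond orders and charges are ours, at B3LYP-D3(BJ)/def2-SVP on the data set's geometries. For the forward step the calculation gives a barrier of 40.5 kcal/mol in electronic energy at B3LYP-D3/TZVP in the gas phase (above the reactant as the data set optimised it on its own). Between the two sides it gives a reaction energy of -16.9 kcal/mol in electronic energy at B3LYP-D3/TZVP in the gas phase (between the molecules of the two sides, each as the data set optimised it on its own). For the way back it gives a 57.4 kcal/mol reverse barrier in electronic energy at B3LYP-D3/TZVP in the gas phase (above the product as the data set optimised it on its own).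

What became of each guess? On the height: the blind forecast of 32.0 kcal/mol for the barrier in electronic energy at B3LYP-D3/TZVP in the gas phase (above the reactant as the data set optimised it on its own) came out 8.5 kcal/mol too low. On the forming bond: the blind forecast of 1.95 Å for C5-O6 at the transition state came out 0.24 Å too long. On the breaking bond: the forecast of 1.90 Å for N1-C5 came out 0.30 Å too long. On the position of the saddle point: the blind forecast that the transition state would be central does not hold: the transition state is early.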